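A: The problem as it is set: `C=[CH:3][C@H:5](O)[C@H:6](O)[N:4](C)C>>O/[CH:5]=[CH:6]\O.C=[CH:3][N:4](C)C`. How high is the barrier, and how long are N4-C3, C5-C3 and C6-N4 at the transition state?

Bond orders (Wiberg, IAO basis) and IAO charges are ours, at B3LYP-D3(BJ)/def2-SVP on the geometries of the RGD1 data set. The saddle point and the energies are that set's own: electronic energies at B3LYP-D3/TZVP in the gas phase, each side as the set optimised it, each molecule on its own. The set assigned the saddle point to this reaction with a trained classifier, and it reports no path followed from it at a DFT level.

B: Which bonds do the drawn structures change?

A: In the reactant `C=[CH:3][C@H:5](O)[C@H:6](O)[N:4](C)C`, N4 is bonded to C6, C6 to C5, and C5 to C3. In the products N4 sits on C3. N4-C3 forms, C5-C3 breaks and C6-N4 breaks. The reacting atoms form a ring of four atoms at the transition state.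

B: What would one expect from the structures alone?

A: The forecaster reasoned that a small ring should give poor orbital overlap and that the barrier should suffer for it. It reasoned that the hydroxyl oxygen on C6 could stabilise positive character there as the bond to nitrogen stretches. The forecaster pictured the amine fragment partly separated from C6, and it thought the fragment only loosely bound to C3. Both nitrogen distances were therefore expected to be stretched, that to C6 the longer of the two.

B: And the computed height?

A: The saddle point stands at a barrier of 73.5 kcal/mol above the reactant. On that energy, the blind forecast of 55.0 kcal/mol for the barrier was 18.5 kcal/mol too low.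

B: What of the two sides?

A: The calculation gives a reaction energy of 21.3 kcal/mol. The way back has a reverse barrier of 52.2 kcal/mol above the separate products.

B: Now the geometry of the ring.

A: The optimised structure has N4-C3 at 1.52 Å and C5-C3 at 2.14 Å and C6-N4 at 1.65 Å at the transition state. The forecast of 2.05 Å for N4-C3 was 0.53 Å too long. For the bond from nitrogen to the carbinol carbon, the forecast of 2.25 Å for C6-N4 was 0.60 Å too long.

B: How far have the bonds to nitrogen come in bond order?

A: In shares of change, N4-C3 has made 75% of its change in bond order, and C6-N4 has made 29% of its change in bond order. N4-C3 is further along than C6-N4 at the transition state.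

Answer: a barrier of 73.5 kcal/mol above the reactant at B3LYP-D3/TZVP; N4-C3 at 1.52 Å and C5-C3 at 2.14 Å and C6-N4 at 1.65 Å at the transition state.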